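`O(c1c(-c2ccccc2)[c:7]([NH:1][C:5](=[O:3])[CH3:6])[cH:2]c(c1)C(O)=O)Cc1ccccc1`

The acetyl group on N1 is the part that moves, and you asked what it takes to swing it round. Here is the molecule: `O(c1c(-c2ccccc2)[c:7]([NH:1][C:5](=[O:3])[CH3:6])[cH:2]c(c1)C(O)=O)Cc1ccccc1`

No bond forms or breaks: this is a turn around the carbon-nitrogen bond of an N-aryl amide. The axis is C5-N1, with O3 and C6 on C5, and H1 and C7 on N1. The central ring carries a phenyl group on the carbon beside C7. Both energies and geometries stem from a neural network potential, OrbMol v2. Before the turn H1 stands on the side of O3, and after the turn C7 does.

A forecaster studied the drawing alone and took the form before the turn as the less favourable amide, with C7 opposite O3 and next to the methyl C6, and reasoned that the motion ran downhill into the usual arrangement. The gain was judged moderate, as the phenyl group beside C7 forced the central ring out of the amide plane, softening the clash between methyl and ring but costing the end form some good contact between ring and O3. At the transition state, the forecaster reasoned, the lone pair on N1 turned away from the carbonyl and resonance was lost, while the aryl group competed a little for that lone pair. Starting from the upper form took the expected gain off the climb. The axis was pictured stretching toward a single bond, with N1 pyramidal.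

Now for the calculation. Barriers start from the starting minimum, in gas-phase electronic energy, except where stated. The climb comes to a barrier of 12.8 kcal/mol in electronic energy. The barrier rests on a single initial conformer. For the barrier in electronic energy the forecast was 14.2 kcal/mol, 1.4 kcal/mol too high. The same climb takes 12.2 kcal/mol as the free energy of activation at 298 K (Grimme's treatment of low modes). The calculation also gives 15.2 kcal/mol in electronic energy for the reverse step.

Next, compare the two ends of the path. Counted from the start, the final form is 2.4 kcal/mol lower in electronic energy. The forecast of -3.5 kcal/mol for end minus start in electronic energy turned out 1.1 kcal/mol too low. In free energy at 298 K the end lies at -2.9 kcal/mol against the start. The potential was trained to match ωB97M-V/def2-TZVPD.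

Then turn to the geometry. At the saddle point C5-N1 stands at 1.45 Å; it is 1.38 Å before the turn and 1.37 Å after the turn. On the axis at the transition state the forecaster offered 1.44 Å, which is 0.01 Å too short. At the saddle point C5-O3 is 1.20 Å; it is 1.21 Å before the turn and 1.21 Å after the turn. C5-C6 passes from 1.51 Å through 1.50 Å at the transition state to 1.51 Å.

Now look at N1 and the atoms around it. Before the turn the total of the bond angles around N1 is 358°, at the transition state about 340°, after the turn 360°. At the saddle point the dihedral angle O3-C5-N1-H1 comes to 68°; it is about 10° before the turn and about 180° after the turn. The torsion angle O3-C5-N1-C7 goes from about 175° before the turn to -63° in the transition structure and to about 0° after the turn. At the saddle point both groups on N1 lean toward O3, one on each face of the carbonyl plane.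

Last, follow the central ring. A turn about N1-C7 comes with the motion. The tilt about N1-C7, counted from flat, moves from about 50° through about 30° at the saddle point to about 0°. The forecaster's guess that the phenyl group would force the central ring out of the amide plane did not hold for the end form. Keep one limit in mind. Just one of the two ways over the top was followed.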